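Bonds to make, by atom label, in `O=[N+]([O-])c1ccc([C:2]#[N+:6][O-:3])cc1.COC(=O)[C:1]#[C:7]C(F)(F)F>>COC(=O)[c:1]1[o:3][n:6][c:2](-c2ccc([N+](=O)[O-])cc2)[c:7]1C(F)(F)F`: C2-C7 and O3-C1. The step drawn here, read from left to right, is a 1,3-dipolar cycloaddition of a nitrile oxide to an alkyne.

Those two new bonds join the two molecules at their ends. The nitrile oxide, `O=[N+]([O-])c1ccc([C:2]#[N+:6][O-:3])cc1`, is a benzene ring with two groups on opposite ring positions: a nitro group on one, and on the other the three-atom unit C2, N6, O3. C2 is the carbon bonded to the ring, and a triple bond joins it to N6. N6 carries a formal positive charge and O3, bonded to N6 by a single bond, carries a formal negative charge. The ends of this unit are C2 and O3, with N6 in the middle.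

The alkyne, `COC(=O)[C:1]#[C:7]C(F)(F)F`, has its triple bond between C1 and C7. C1 carries the methyl ester group and C7 carries the trifluoromethyl group, and neither alkyne carbon bears a hydrogen.

The pairing as drawn puts C2 on the carbon with the trifluoromethyl group and O3 on the carbon with the ester. At the saddle point the reacting atoms C1, C7, C2, N6 and O3 form a ring of five atoms. The nitro group, the ester group and the trifluoromethyl group take no part in the bond changes as drawn.

The product, `COC(=O)[c:1]1[o:3][n:6][c:2](-c2ccc([N+](=O)[O-])cc2)[c:7]1C(F)(F)F`, is an isoxazole, and this five-membered ring is what is new. The former triple bonds C2-N6 and C7-C1 are now ring bonds, and the formal charges on N6 and O3 are gone. C1 now bears O3 and the ester, C7 the trifluoromethyl group and C2, and C2 the nitrophenyl ring.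

Geometries from B3LYP-D3(BJ)/def2-SVP; on them electronic energies in the gas phase, barriers from the separated molecules. At B3LYP/def2-SVP this step's barrier is 14.0 kcal/mol, at B3LYP-D3(BJ)/def2-SVP 6.1 kcal/mol: a move by -7.9 kcal/mol. Among the 107 steps of its class computed alike the median move is -6.7 kcal/mol; between -8.5 kcal/mol and -5.2 kcal/mol lie eight of ten: this step lies inside that span. Add the class's median to a barrier at B3LYP/def2-SVP: in eight of ten or more of these steps the sum lay within 1.8 kcal/mol of the barrier at B3LYP-D3(BJ)/def2-SVP; on a next step of the class allow for as much. Tried on this step: 7.3 kcal/mol expected, 6.1 kcal/mol found at B3LYP-D3(BJ)/def2-SVP: off by 1.2 kcal/mol, inside the allowance.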